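I start with the drawing: `Clc1ccccc1[N:8]=[N+:4]=[N-:9].FC(F)(F)C[C:2]#[CH:5]>>FC(F)(F)C[c:2]1[n:8](-c2ccccc2Cl)[n:4][n:9][cH:5]1`

I take the azide first. Its three nitrogens form a chain, N8, N4, N9. N8 carries the aromatic ring. That ring has six carbons, and a chlorine sits on the carbon next to the one bonded to N8. N4 is the middle nitrogen and bears the formal plus charge. N9 is the terminal nitrogen, bonded to N4 alone, and bears the formal minus charge.

Now the alkyne. C2 and C5 are the two carbons of the triple bond. C5 is the terminal carbon and carries a hydrogen. C2 carries a methylene group, and that methylene carries the trifluoromethyl group.

Next, the right-hand side. The product holds a new five-membered ring. I walk round it: C2, N8, N4, N9, C5, back to C2. So N8-C2 forms, and N9-C5 forms. Two bonds form. The chlorinated ring stays on N8. The methylene stays on C2, so those two groups now sit on neighbouring ring atoms. The hydrogen stays on C5. N4 and N9 carry no substituent in the ring, and the formal charges are gone.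

The step drawn here, read from left to right, is a 1,3-dipolar cycloaddition of an azide to an alkyne.

I have the atoms. Now I turn to the calculation and fix my terms. Unless the sentence names something else, read every energy as electronic energy at B3LYP-D3(BJ)/def2-SVP in the gas phase and every barrier as measured from the complex of the two partners. By bond order is meant the Wiberg bond order in the IAO basis, by charge the IAO charge.

I keep my eyes on N8-C2 and N9-C5 along the path. 25% of the way along the stretch of the path in which the bonds change, the electronic energy at B3LYP-D3(BJ)/def2-SVP in the gas phase lies 19.4 kcal/mol above the complex of the two partners; N8-C2 measures 2.27 Å (bond order 0.20), N9-C5 measures 2.18 Å (0.26).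

How high is the barrier? The calculation gives a 19.7 kcal/mol barrier in electronic energy above the complex of the two partners at B3LYP-D3(BJ)/def2-SVP in the gas phase. Beside it stands a 23.1 kcal/mol barrier in electronic energy above the complex of the two partners at ωB97M-V/def2-TZVP//B3LYP-D3(BJ)/def2-SVP in the gas phase.

Where does the transition state lie? The transition state is reached at 30% of the stretch of the path in which the bonds change.

How far have the bond changes come there? Judged by how far the bond changes have come at the transition state, 23% on average (under 40% early, over 60% late), the transition state is early; the per cent of the stretch says where it lies on the way, which is another measure. Along the path the bonds change in one stage.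

I go on to the far part of the stretch and look at N8-C2 and N9-C5 again. 76% of the way along the stretch of the path in which the bonds change, the electronic energy at B3LYP-D3(BJ)/def2-SVP in the gas phase lies 18.0 kcal/mol below the complex of the two partners; N8-C2 measures 1.75 Å (bond order 0.86), N9-C5 measures 1.54 Å (1.05). The path goes on beyond the point at 76% of that stretch: the energy there is still 46.7 kcal/mol above the minimum at the product end of the path. In the calculation the step has a -64.7 kcal/mol reaction energy in electronic energy between the minima at the two ends of the path at B3LYP-D3(BJ)/def2-SVP in the gas phase.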